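The bonds that have to be broken in `O=[C:2]1[CH2:9]/[C:8](=C\c2ccccn2)[O:1]1>>O=[C:2]=[O:1].C(c1ccccn1)=[C:8]=[CH2:9]` are C9-C2 and O1-C8. As drawn, from left to right, this step is a loss of carbon dioxide from a 4-alkylidene beta-lactone to an allene. What are you looking at on the left? A four-membered ring of O1, C2, C9 and C8. C2 is the carbonyl carbon of the lactone: it carries an oxygen outside the ring by a double bond, and it is joined to the ring oxygen O1 and to C9. C9 is a methylene group with two hydrogens, bonded to C2 and C8. C8 is bonded to O1 and holds the alkylidene double bond outside the ring; that bond runs to a carbon bearing one hydrogen and a pyridine ring, attached through the ring carbon next to the nitrogen. And on the right? Two separate molecules. C2-O1 rises to a double bond, and C2 now bears two doubly bonded oxygens as carbon dioxide. C9-C8 rises to a double bond, and C8 now stands as the middle carbon of the allene, between the methylene C9 and the carbon bearing the pyridine ring. On geometries from B3LYP-D3(BJ)/def2-SVP throughout: electronic energies in the gas phase, with barriers from the reactant at its lowest located minimum. +2.8 kcal/mol: by so much this step's barrier moves from B3LYP-D3(BJ)/def2-SVP, 51.8 kcal/mol, to ωB97M-V/def2-TZVP, 54.6 kcal/mol. The class's own record, 60 steps computed alike: a median move of +3.9 kcal/mol, eight of ten from +3.3 kcal/mol to +4.5 kcal/mol: this step lies under the lower end of that span. To estimate the barrier at ωB97M-V/def2-TZVP of a next step computed alike, take its barrier at B3LYP-D3(BJ)/def2-SVP, add the median of the class and keep 0.6 kcal/mol as allowance; eight of ten or more of the counted steps lay inside. Taken as it is, this step's barrier at B3LYP-D3(BJ)/def2-SVP misses the one at ωB97M-V/def2-TZVP by 2.8 kcal/mol; once the median is added the distance is 1.1 kcal/mol (the sum: 55.7 kcal/mol): outside the allowance. This step is one of the 60 steps counted.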